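I begin with the drawing the forecaster began from: `Brc1ccc([NH2+:6][BH3-:9])cc1.C1C[C:7](=[O:5])C1>>Brc1ccc([NH:6][BH2:9])cc1.C1C[CH:7]([OH:5])C1`. The forecaster pictured both hydrogens moving in one transition state. The step drawn here, read from left to right, is a transfer of two hydrogens from an amine borane to a carbonyl group. Partner A is `[BH3-:9][NH2+:6]c1ccc(Br)cc1`, which bears B9, N6, H6 and H9, and partner B is `[O:5]=[C:7]1CCC1`, which bears O5 and C7.

What can I read off the structures? Partner A has a para-bromophenyl group on N6. N6 carries H6 and is joined to B9. B9 carries H9. Partner B holds its carbonyl group in a ring of four carbons. C7 is the carbonyl carbon and O5 is its oxygen. Two bonds form, H6-O5 and H9-C7. Two bonds break, H6-N6 and B9-H9. C7-O5 drops to a single bond. I have my list of bonds to track.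

Now the forecaster's reasoning, step by step. The forecaster reasoned that the bromophenyl group would pull density from the nitrogen lone pair. It reasoned that H6 would then be more acidic and easier to deliver to O5. The forecaster also expected the same group to drain density from B9-H9, and it expected H9 to be less eager to leave. The forecaster concluded that these two effects should roughly offset in the barrier.

Then the other partner. The forecaster reasoned that the small ring would hold C7 at a small internal angle. It expected C7 to be an unusually willing hydride acceptor, since going tetrahedral should ease that angle. The forecaster expected a barrier somewhat lower than for an alkyl amine borane with a ketone outside such a ring.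

Then the geometry. The forecaster expected H6-N6 to be moderately stretched and H6-O5 to be still long. It expected the transition state to sit near the middle of the path, neither reactant-like nor product-like.

That is the forecast. Now I go to the calculation, one bond at a time.

I take the bond from nitrogen to H6. The path opens with H6-N6 at 1.03 Å at the reactant end of the path, and then comes H6-N6 at 1.15 Å at the transition state. The forecast of 1.20 Å for H6-N6 turned out 0.05 Å too long, which counts as a hit.

Next, the oxygen side of the same hydrogen. The optimised saddle point has H6-O5 at 1.37 Å, and then comes H6-O5 at 0.97 Å at the product end of the path. The blind forecast of 1.40 Å for H6-O5 at the transition state turned out 0.03 Å too long, which counts as a hit.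

Now H9. On the boron side I read B9-H9 at 1.22 Å at the reactant end of the path, then B9-H9 at 1.35 Å at the transition state. On the carbon side I read H9-C7 at 1.38 Å, then H9-C7 at 1.11 Å at the product end of the path.

Lengths are one measure. I want a second one. Bond orders are Wiberg bond orders in the IAO basis and charges are IAO charges, at B3LYP-D3(BJ)/def2-SVP. Around H6 I find H6-N6 with a bond order of 0.59 at the transition state and H6-O5 with a bond order of 0.29. Along the path H6-O5 and H6-N6 change together. Around H9 I find B9-H9 with a bond order of 0.53 at the transition state and H9-C7 with a bond order of 0.41. The two bonds between heavy atoms show C7-O5 with a bond order of 1.38 and B9-N6 with a bond order of 0.87.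

How far has each bond come? H6-N6 has made 29% of its change in bond order, and H6-O5 has made 29% of its change in bond order. B9-H9 has made 46% of its change in bond order, and H9-C7 has made 43% of its change in bond order. At the transition state, B9-H9 is further along than H6-N6. The path runs in one stage. The four forming and breaking bonds have made 37% of their change in bond order on average at the transition state. The blind forecast that the transition state would be central does not hold: the transition state is early.

Where does the charge go? On boron I read B9 with a charge of -0.34 e at the reactant end of the path, then B9 with a charge of -0.17 e at the transition state. On oxygen I read O5 with a charge of -0.42 e at the reactant end of the path, then O5 with a charge of -0.53 e at the transition state. Between the partners the account is simple. Partner A has given up 0.24 e of charge at the transition state, and partner B has taken up 0.24 e of charge at the transition state.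

Now the frontier orbitals. The gap from the HOMO of partner A to the LUMO of partner B at B3LYP-D3(BJ)/def2-SVP, 6.2 eV, is larger than the gap from the HOMO of partner B to the LUMO of partner A at B3LYP-D3(BJ)/def2-SVP, 5.6 eV.

Last come the energies. The level is ωB97M-V/def2-TZVP//B3LYP-D3(BJ)/def2-SVP in the gas phase, the energies are given in electronic energy and a barrier is counted from the complex of the two partners, unless something else is named. What does it cost to bend the partners? Partner A needs 19.2 kcal/mol of electronic energy to distort partner A into its transition-state shape at B3LYP-D3(BJ)/def2-SVP in the gas phase. Partner B needs 16.0 kcal/mol of electronic energy to distort partner B into its transition-state shape at B3LYP-D3(BJ)/def2-SVP in the gas phase. Against those two costs stands an electronic interaction energy of -35.9 kcal/mol between the two distorted partners at the transition state at B3LYP-D3(BJ)/def2-SVP in the gas phase. The step as a whole comes out with a -13.8 kcal/mol reaction energy at ωB97M-V/def2-TZVP//B3LYP-D3(BJ)/def2-SVP in the gas phase, in electronic energy, between the minima at the two ends of the path. The climb itself comes out as an 18.3 kcal/mol barrier at ωB97M-V/def2-TZVP//B3LYP-D3(BJ)/def2-SVP in the gas phase, in electronic energy, above the complex of the two partners. The blind forecast of 23.0 kcal/mol for the barrier in electronic energy above the complex of the two partners at ωB97M-V/def2-TZVP//B3LYP-D3(BJ)/def2-SVP in the gas phase turned out 4.7 kcal/mol too high.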